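What could the forecaster see, and what stayed hidden from it? It had the drawn reaction, `[CH:9]#[N+:7][S-:3].c1ccc([C:1]2=[CH:6]CCC2)nc1>>c1ccc([C@@:1]23CCC[C@@H:6]2[CH:9]=[N:7][S:3]3)nc1`, along with the bonds marked as forming, the level and the medium. Every number of the calculation stayed out of its view, so whatever it said about energies and distances had to come from the drawing.

As drawn, from left to right, this step is a 1,3-dipolar cycloaddition of a nitrile sulfide to an alkene.

Partner A is `[CH:9]#[N+:7][S-:3]`, which bears S3, N7 and C9, and partner B is `[CH:6]1=[C:1](c2ccccn2)CCC1`, which bears C1 and C6. In the drawing, C9 is to join C6, and S3 is to join C1, the ring carbon that carries the pyridyl group. The product as drawn holds a new five-membered ring, fused to the original one.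

What can be reasoned from this alone? The forecaster reasoned that nothing would break in this step, so the barrier would be only the cost of bending the dipole and pyramidalizing the alkene carbons, plus the repulsion on approach. It argued that the dipole would be high in energy and should add easily. It judged that the trisubstituted alkene would add some cost, and it expected this functional to run slightly high.

The two new bonds were expected to form unevenly. It reasoned that C9, the harder and more electrophilic end, would go for the accessible carbon C6, so C9-C6 should be well advanced at the transition state. It thought that soft sulfur would tolerate the quaternary centre at C1, and that S3-C1 would still be long there. The forecaster concluded that a reaction releasing a great deal of energy would have an early transition state.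

That leaves three questions for the calculation: how long the two bonds are at the transition state, where that structure lies on the path, and how high the barrier is.

Take the new carbon-carbon bond. The calculation locates C9-C6 at 1.51 Å at the product end of the path and C9-C6 at 2.17 Å at the transition state. The forecast of 2.15 Å for C9-C6 came out 0.02 Å too short, which counts as a hit.

Now the sulfur end, at the carbon that carries the pyridyl group. The optimised structures have S3-C1 at 1.89 Å at the product end of the path and S3-C1 at 3.05 Å at the transition state. The forecast of 2.55 Å for S3-C1 came out 0.50 Å too short.

A distance alone does not say how much bonding exists across it, and that has to be known next. The bond orders are of Wiberg's kind, in the IAO basis, at B3LYP-D3(BJ)/def2-SVP. For the two new bonds there are C9-C6 with a bond order of 0.30 at the transition state and S3-C1 with a bond order of 0.16. The drawn triple bond and the drawn double bond of the partners show C9-N7 with a bond order of 2.23 and C6-C1 with a bond order of 1.53.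

How far along the way does that put each new bond? C9-C6 has covered 29% of the way to its product bond order, and S3-C1 has covered 17% of the way to its product bond order. Where does that place the structure on the path? The two forming bonds have made 23% of their change in bond order on average, with a synchronicity of 0.73 at the transition state. The blind forecast that the transition state would be early holds: the saddle point is early.

Only the energy is still open, and its terms need fixing beforehand. Unless something else is named, an energy here is an electronic energy at ωB97X-D/def2-TZVP on geometries from B3LYP-D3(BJ)/def2-SVP in the gas phase, and a barrier is counted from the separated molecules. What does the whole step release? The two ends of the path lie apart by a reaction energy of -48.6 kcal/mol in electronic energy between the separate, relaxed molecules of the two sides at ωB97X-D/def2-TZVP//B3LYP-D3(BJ)/def2-SVP in the gas phase.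

What does it cost each partner to take up its shape at the transition state? The electronic distortion energy of partner A at B3LYP-D3(BJ)/def2-SVP in the gas phase, 11.2 kcal/mol, is larger than that of partner B, 4.5 kcal/mol. Set against this stands an electronic interaction energy of -14.5 kcal/mol between the two distorted partners at the transition state at B3LYP-D3(BJ)/def2-SVP in the gas phase.

How high, then, is the barrier? With the saddle point and the minima on both sides kept as optimised at B3LYP-D3(BJ)/def2-SVP, the barrier in electronic energy above the separated molecules in the gas phase comes to 6.2 kcal/mol at M06-2X/6-31G(d), 7.1 kcal/mol at ωB97X-D/6-311+G(d,p), 5.9 kcal/mol at ωB97X-D/def2-SVP and 8.5 kcal/mol at ωB97X-D/def2-TZVP. The blind forecast of 13.0 kcal/mol for the barrier in electronic energy above the separated molecules at ωB97X-D/def2-TZVP//B3LYP-D3(BJ)/def2-SVP in the gas phase came out 4.5 kcal/mol too high.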